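Question: for the reaction `C[C-:1]=[N+:8]=[C:7](C)O.O[CH3:2]>>C/[C:1](=[N:8]/[CH:7](C)O)[CH2:2]O`, describe what changes along the computed path, where the transition state lies, and how high the barrier is.

Start with what the drawn structures show. The partner `C[C-:1]=[N+:8]=[C:7](C)O` has three reacting atoms in a row: C1, N8 and C7. C1 carries a methyl group and a formal negative charge. N8 carries a formal positive charge and is drawn with a double bond to each of its neighbours. C7 carries a methyl group and a hydroxyl group. The other partner, `O[CH3:2]`, is methanol: C2 bears a hydroxyl group and three hydrogen atoms, and H2 is one of these. In the product `C/[C:1](=[N:8]/[CH:7](C)O)[CH2:2]O` the formal charges are gone. C2, still with its hydroxyl group, is attached to C1, and the former H2 sits on C7.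

From this comparison the bond changes can be written down. C2-C1 forms. C7-H2 forms. C2-H2 breaks. C7-N8 drops to a single bond, while the double bond between C1 and N8 stays as drawn. The methanol carbon thus gives up one hydrogen to one end of the three-atom unit and binds to the other end.

Three things remain open. Does the path run in one stage or through a resting point? Where on it does the transition state lie? And which of the two new bonds has come further there?

Two conventions are needed for the numbers. On the bond measures, the bond orders are of Wiberg's kind, in the IAO basis and the charges are IAO charges. On the energies, unless something else is named, an energy here is an electronic energy at B3LYP-D3(BJ)/def2-SVP in the gas phase, and a barrier is counted from the complex of the two partners.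

On the shape, the calculation finds that the path has a single stage. Now follow it from the reactant end, watching where H2 stands between C2 and C7 and how distant C2 is from C1: at 2% of the stretch of the path in which the bonds change the electronic energy at B3LYP-D3(BJ)/def2-SVP in the gas phase is 28.7 kcal/mol above the complex of the two partners, with C2-C1 at 2.70 Å (bond order 0.04), C7-H2 at 1.80 Å (0.07), C2-H2 at 1.12 Å (0.88).

Next comes the saddle point. In the calculation the transition state comes at 20% of the stretch of the path in which the bonds change, and judged by how far the bond changes have come, the transition state is central. Its height is a barrier in electronic energy above the complex of the two partners at B3LYP-D3(BJ)/def2-SVP in the gas phase that comes to 43.2 kcal/mol; on the same geometry the second method gives a barrier in electronic energy above the complex of the two partners at ωB97M-V/def2-TZVP//B3LYP-D3(BJ)/def2-SVP in the gas phase that comes to 45.3 kcal/mol.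

Which of the two new bonds has come further at that point? By the computed bond orders, at the transition state, C7-H2 is further along than C2-C1. The bonds can also be placed one by one along the path. For the hydrogen, C2-H2 reaches half of its change at 20% of the stretch of the path in which the bonds change and C7-H2 reaches half of its change at 20% of that stretch. For the carbon-carbon bond, C2-C1 reaches half of its change at 31% of that stretch.

Beyond the saddle point the thing to look at is the distance between C2 and C1, and whether H2 still has any bond order to C2: at 75% of the stretch of the path in which the bonds change the electronic energy at B3LYP-D3(BJ)/def2-SVP in the gas phase is 8.0 kcal/mol above the complex of the two partners, with C2-C1 at 2.17 Å (bond order 0.73), C7-H2 at 1.08 Å (0.90), C2-H2 at 2.01 Å (0.03).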